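In `C[C:7]#[C:9]C.CC(C)C[S:1][OH:2]>>CC(C)C[S@:1](/[C:9](C)=[CH:7]/C)=[O:2]`, a methyl group sits on each of the alkyne carbons C7 and C9, and each of these carbons has no other substituent, which leaves the two ends of the alkyne alike as drawn; on the reacting sulfur S1 stands an isobutyl group, joined through its methylene carbon, and S1 also holds O2, which carries H2. As drawn, from left to right, this step is a syn addition of a sulfenic acid to an alkyne over five centres, giving the vinyl sulfoxide. The alkyne `C[C:7]#[C:9]C` is an unbranched chain of four carbons with its triple bond at the centre. The sulfenic acid `CC(C)C[S:1][OH:2]` has a sulfur with two neighbours, the methylene carbon and the hydroxyl oxygen. H2 passes from O2 to C7: O2-H2 breaks and C7-H2 forms. C9-S1 forms in the same step, giving S1 a third neighbour. C7-C9, a triple bond in the alkyne, is a double bond in `C/[CH:7]=[C:9](\C)[S@:1](=[O:2])CC(C)C`, where C7 bears the former H2 and C9 bears S1. The sulfur-oxygen bond, single in the acid, is drawn double in the product, where O2 has no hydrogen and S1 is drawn with a defined configuration. All barriers rest on electronic energies from B3LYP-D3(BJ)/def2-SVP; every structure stays as optimised in the gas phase; a solvent model changes the energy alone; every barrier is taken from the separated molecules. For this step the calculation gives a barrier of 11.0 kcal/mol in the gas phase and of 13.7 kcal/mol in a conductor-like polarizable continuum model of acetonitrile: a change of +2.7 kcal/mol. Taking the 338 counted steps of the class together, the same change of medium shifts the barrier by +3.0 kcal/mol in the median, and by +2.3 kcal/mol to +3.7 kcal/mol in eight of ten; this step belongs to those counted and lies within that span. With a further step of the class in view, the class's rule gives that step's barrier in the conductor-like model of acetonitrile as the one in the gas phase plus 3.0 kcal/mol, plus or minus 0.7 kcal/mol, the span's greatest distance from the median; the margin tells how well the one medium's barrier can stand in for the other's, nothing on the continuum model's accuracy. This step's barrier by the rule is 11.0 kcal/mol plus 3.0 kcal/mol, which is 14.0 kcal/mol, while the conductor-like model of acetonitrile gives 13.7 kcal/mol, so that 0.3 kcal/mol lies between the two, inside the margin; had nothing been added, 2.7 kcal/mol would lie between the two.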